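`CC(NO)N[CH2:5][CH2:2][NH2:7]`

Reading the drawing: C2 is a methylene carbon bearing the primary amino group N7, and its neighbour C5 is a methylene carbon bearing a secondary amine nitrogen: `CC(NO)N[CH2:5][CH2:2][NH2:7]>>[NH2+:7]=[CH-:2].CC(NO)N[CH3:5]`. In this step, as in every member of its class, a carbon-hydrogen bond forms, a carbon-carbon bond breaks, a carbon-hydrogen bond breaks and a carbon-nitrogen single bond becomes a double bond; the members are steps that start from one molecule, all from two public data sets and recomputed here. Membership goes by the changing bonds and by which of them share an atom, not by what else the molecule bears; the largest member has 10 non-hydrogen atoms. The reactant is one open chain. The secondary amine nitrogen on C5 links it to a carbon that bears a methyl group and a hydroxylamino group, and N7 stands at the other end of the chain. C2 carries H2 and one further hydrogen; N7 carries two hydrogens. The C2-H2 bond breaks and the new C5-H2 bond forms in the same step, while C5-C2 breaks and the chain parts into two molecules. At the saddle point C5, C2 and H2 form a three-membered ring, with N7 outside it. One product is `[CH-:2]=[NH2+:7]`: C2-N7 rises to a double bond, C2 bears one hydrogen and a formal negative charge, and N7 bears two hydrogens and a formal positive charge. The other is `[CH3:5]NC(C)NO`, where C5 is a methyl group on the amine nitrogen, with the former H2 as its third hydrogen. In this class one molecule passes through the saddle point; its barriers here are measured from the minimum at the reactant end of the path, at B3LYP-D3(BJ)/def2-SVP, gas phase, on that level's own geometries and harmonic frequencies. A barrier with zero-point energy is the electronic barrier plus the change in the energy that vibrations retain at absolute zero. In electronic energy the barrier is 73.2 kcal/mol, with zero-point energy 67.9 kcal/mol: this step's correction comes to -5.3 kcal/mol. -5.0 kcal/mol is the median correction over 89 of the class's steps, and -5.6 kcal/mol to -4.2 kcal/mol holds four in five of them; the step told here lies inside that range. On a further step of the class take 5.0 kcal/mol off the electronic barrier and keep a margin of 0.8 kcal/mol: that held in at least four of five counted steps. What the median correction gives here, 68.2 kcal/mol, misses the computed 67.9 kcal/mol by 0.3 kcal/mol: inside the margin. This step's electronic barrier is better taken from ωB97M-V/def2-TZVP, which on the same geometries gives 80.9 kcal/mol.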